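The bonds to make and break sit in this drawing: `c1(nnc(o1)[C:4](=O)[O-:3])-c1ccc(-c2ccccc2)cc1.[CH2:7](C=C)[Br:8]>>o1c(nnc1[C:4](=O)[O:3][CH2:7]C=C)-c1ccc(-c2ccccc2)cc1.[Br-:8]`. O3-C7 forms. C7-Br8 breaks. The step is a displacement of halide from an alkyl halide by a carboxylate. Now I read the partners. O3 carries the negative charge and is bonded to C4, and C4 stands on a five-membered ring with two nitrogens and one oxygen. C7 is the methylene carbon of the allyl bromide, bonded to Br8 and to the vinyl group. In the products Br8 stands alone as bromide and carries the negative charge.

One saddle point lies between these two sides. I have three questions about it. How high is it? Which kind of energy do I count in? From which zero do I count? I take them one at a time.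

I fix the convention: energies are gas-phase electronic energy, measured from the isolated molecules, if nothing else is said. Structures and energies rest on OrbMol v2, a neural network potential. My base number for this step is a barrier of 4.8 kcal/mol, in electronic energy, above the separate molecules. The path was traced from one starting conformer.

Next comes the kind of energy. I go from the bare electronic energy to free energy. In the treatment of low modes after Grimme, each vibration's entropy lies between that of a harmonic oscillator and that of a free rotor, the softer vibrations sitting closer to the rotor, while zero-point energy and enthalpy stay harmonic. In free energy (Grimme's treatment of low modes, 298 K, 1 atm), the barrier counted from the separated molecules lies 14.1 kcal/mol above its value in electronic energy. For this step I write down a barrier of 18.9 kcal/mol, in free energy, above the isolated molecules.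

Then the zero. I have two partners here. I can count from the two molecules apart, or from the pair of them held together at the minimum on the reactant side. I commit to naming the zero each time. Counting from the partners' complex instead of the isolated molecules adds 12.3 kcal/mol to the electronic barrier. I write that count down as a barrier of 17.1 kcal/mol, in electronic energy, above the partners' complex. Beside it I put a barrier of 18.1 kcal/mol, in free energy, above the partners' complex. The potential aims to copy ωB97M-V in def2-TZVPD.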